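We put the step on the board first: `C[C:5]([O:2][C@@H:4](c1ccc(F)cc1)[CH:8]=[CH2:6])=[CH2:7]>>C[C:5](=[O:2])[CH2:7][CH2:6]/[CH:8]=[CH:4]\c1ccc(F)cc1`. The fluorophenyl ring sits on C4, which is bonded to O2 and to C8. A methyl group sits on C5, and O2 joins C5 to C4. C7 and C6 are the two methylene ends, C7 doubly bonded to C5 and C6 doubly bonded to C8. Across the arrow, C7-C6 forms and O2-C4 breaks. C5-O2 rises to a double bond and C7-C5 drops to a single bond, while C4-C8 rises to a double bond and C8-C6 drops to a single bond. The alkene in the product is drawn cis, with the fluorophenyl ring on one end and the chain on the other.

The step drawn here, read from left to right, is a Claisen-type [3,3]-sigmatropic rearrangement of an allyl vinyl or allyl aryl ether, sulfide or amine.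

How high should the climb be? The forecaster reasoned that the cis alkene would put the fluorophenyl ring in a costlier position at the saddle point. It thought that the methyl group on C5 should stabilise the developing carbonyl. The forecaster argued that the ring on C4 should stabilise the partial positive character at C4 as that carbon-oxygen bond stretches. The forecaster judged that these two gains would outweigh the penalty. And how far down should the product lie? The forecaster expected a strongly downhill step because a carbon-oxygen pi bond would replace a carbon-carbon pi bond. It also reasoned that the new alkene would be conjugated with the ring, and it thought that the cis geometry would give back part of that gain.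

We now settle the terms for every energy that comes. The setting, unless another is named: electronic energy, ωB97M-V/def2-TZVP//B3LYP-D3(BJ)/def2-SVP, the gas phase, with a barrier measured from the reactant at its lowest located minimum. At the saddle point the six reacting atoms form a chair. The calculation places that saddle point at a 32.0 kcal/mol barrier above the reactant at its lowest located minimum, in electronic energy at ωB97M-V/def2-TZVP//B3LYP-D3(BJ)/def2-SVP in the gas phase. The blind forecast of 26.0 kcal/mol for the barrier in electronic energy above the reactant at its lowest located minimum at ωB97M-V/def2-TZVP//B3LYP-D3(BJ)/def2-SVP in the gas phase was 6.0 kcal/mol too low.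

That is one way of quoting the climb, and we can go through the others on the board. Zero-point energy is the vibrational energy a molecule keeps even at absolute zero. The first correction brings us to a 31.0 kcal/mol barrier above the reactant at its lowest located minimum, in electronic energy with zero-point energy at ωB97M-V/def2-TZVP//B3LYP-D3(BJ)/def2-SVP in the gas phase. Next on the board stands a 30.6 kcal/mol barrier above the reactant at its lowest located minimum, in enthalpy at ωB97M-V/def2-TZVP//B3LYP-D3(BJ)/def2-SVP in the gas phase. Free energy then enters with a 32.3 kcal/mol barrier above the reactant at its lowest located minimum, in free energy (harmonic, 1 atm) at ωB97M-V/def2-TZVP//B3LYP-D3(BJ)/def2-SVP in the gas phase. The low modes get their own treatment in a 31.8 kcal/mol barrier above the reactant at its lowest located minimum, in free energy (low modes after Grimme, 1 atm) at ωB97M-V/def2-TZVP//B3LYP-D3(BJ)/def2-SVP in the gas phase. The standard state comes in with a 32.3 kcal/mol barrier above the reactant at its lowest located minimum, in free energy (harmonic, 1 M) at ωB97M-V/def2-TZVP//B3LYP-D3(BJ)/def2-SVP in the gas phase. The low-mode treatment at that standard state stands at a 31.8 kcal/mol barrier above the reactant at its lowest located minimum, in free energy (low modes after Grimme, 1 M) at ωB97M-V/def2-TZVP//B3LYP-D3(BJ)/def2-SVP in the gas phase.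

Where does the step lead? The path ends with a reaction energy that comes to -28.3 kcal/mol between the minima at the two ends of the path, in electronic energy at ωB97M-V/def2-TZVP//B3LYP-D3(BJ)/def2-SVP in the gas phase. We also have a reaction energy that comes to -28.1 kcal/mol between the minima at the two ends of the path, in electronic energy at B3LYP-D3(BJ)/def2-SVP in the gas phase. The calculation adds a reaction energy that comes to -20.4 kcal/mol between the reactant and the product, each at its lowest located minimum, in electronic energy at ωB97M-V/def2-TZVP//B3LYP-D3(BJ)/def2-SVP in the gas phase. The blind forecast of -21.0 kcal/mol for the reaction energy in electronic energy between the reactant and the product, each at its lowest located minimum at ωB97M-V/def2-TZVP//B3LYP-D3(BJ)/def2-SVP in the gas phase was 0.6 kcal/mol too low, which counts as a hit.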